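What has to be made and broken in `[H]/N=[CH:7]/[O:4][CH:3](C)[OH:8]>>C[CH:3]=[O:4].[H]/N=[CH:7]/[OH:8]`? C7-O8 forms, while C7-O4 and C3-O8 break, and C3-O4 rises to a double bond. Read from the structures, C7 trades O4 for O8. O8 keeps its hydrogen, and O4 stays on C3, the carbon with the methyl group. At the saddle point the reacting atoms C3, O4, C7 and O8 form a ring of four atoms.

A sceptic asks what has to be known about such a step. How high is the barrier? What separates the two ends of the path? How far do those numbers differ from one level to another? The saddle point and the minima on both sides were optimised at B3LYP-D3(BJ)/def2-SVP, and each other level here is a single point on those geometries. Unless something else is named, an energy here is an electronic energy at B3LYP-D3(BJ)/def2-SVP in the gas phase, and a barrier is counted from the minimum at the reactant end of the path.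

What does the geometry's own level give for the climb? The calculation arrives at a barrier of 69.9 kcal/mol in electronic energy above the minimum at the reactant end of the path at B3LYP-D3(BJ)/def2-SVP in the gas phase. And the ends of the path? Next comes a reaction energy of 11.8 kcal/mol in electronic energy between the minima at the two ends of the path at B3LYP-D3(BJ)/def2-SVP in the gas phase.

What remains of the barrier once the dispersion term is left out? A single point yields a barrier of 69.7 kcal/mol in electronic energy above the minimum at the reactant end of the path at B3LYP/def2-SVP//B3LYP-D3(BJ)/def2-SVP in the gas phase. For the two ends, the same single points give a reaction energy of 10.4 kcal/mol in electronic energy between the minima at the two ends of the path at B3LYP/def2-SVP//B3LYP-D3(BJ)/def2-SVP in the gas phase. How much of the barrier belongs to the dispersion term? At B3LYP-D3(BJ)/def2-SVP, in electronic energy, the D3(BJ) dispersion term moves the barrier, counted from the minimum at the reactant end of the path, by 0.2 kcal/mol, which counts as about the same.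

One question remains: what happens when functional and basis set are both exchanged? With both exchanged, again on the same geometries, the saddle point comes out at a barrier of 68.1 kcal/mol in electronic energy above the minimum at the reactant end of the path at ωB97M-V/def2-TZVP//B3LYP-D3(BJ)/def2-SVP in the gas phase. The two ends of the path come out at a reaction energy of 11.5 kcal/mol in electronic energy between the minima at the two ends of the path at ωB97M-V/def2-TZVP//B3LYP-D3(BJ)/def2-SVP in the gas phase. How large is the shift against the geometry's own level? Set against B3LYP-D3(BJ)/def2-SVP, ωB97M-V/def2-TZVP//B3LYP-D3(BJ)/def2-SVP lowers the barrier, counted from the minimum at the reactant end of the path, by 1.8 kcal/mol, both in electronic energy in the gas phase.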